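Start with what sits at the reacting atoms, straight off the drawing: `C/[CH:7]=[C:5](\C)C[NH:2][CH:8]=O>>C[CH:7]([CH:8]=O)[C:5]1(C)C[NH:2]1`. Sorted by what happens to the bonds, this step stands with steps that start from one molecule, from two public data sets, recomputed alike, in which likewise a carbon-carbon bond forms, a carbon-nitrogen bond forms, a carbon-nitrogen bond breaks and a carbon-carbon double bond becomes a single bond. Membership goes by the changing bonds and by which of them share an atom, not by what else the molecule bears; the largest member has 10 non-hydrogen atoms. The reactant is a secondary formamide whose nitrogen carries an allylic chain. N2 bears one hydrogen, the formyl carbon C8 and a methylene group. C8 carries the carbonyl oxygen and one hydrogen. The methylene group links N2 to C5, one end of the carbon-carbon double bond, and C5 also bears a methyl group. C7, the other end of that double bond, bears a methyl group and one hydrogen. Now the changes. The formyl carbon changes partners: N2-C8 breaks and C8-C7 forms. N2-C5 forms as well, and C5-C7 drops to a single bond. At the saddle point N2, C8, C7 and C5 make up a ring of four atoms. The product is an aziridine, with a three-membered ring of N2, C5 and the methylene carbon. N2 is now a ring nitrogen bearing one hydrogen, and C5 a ring carbon bearing a methyl group and C7. C7 now bears the aldehyde carbon C8, a methyl group and one hydrogen. Gas phase, electronic energies, barriers from the minimum at the reactant end of the path; the geometries come from B3LYP-D3(BJ)/def2-SVP. 70.9 kcal/mol at M06-2X/def2-TZVP, 69.8 kcal/mol at ωB97M-V/def2-TZVP: this step's barrier moves by -1.1 kcal/mol between the two. Of its class 182 steps are computed alike: for them that move has a median of -1.1 kcal/mol, and eight of ten lie between -2.2 kcal/mol and -0.2 kcal/mol: this step lies inside that span. A next step of this class computed alike: its barrier at M06-2X/def2-TZVP plus the class's median, give or take 1.1 kcal/mol, is what to expect at ωB97M-V/def2-TZVP: it held in eight of ten or more of these steps. For this step the sum of 70.9 kcal/mol and the median is 69.8 kcal/mol; the barrier at ωB97M-V/def2-TZVP is 69.8 kcal/mol, 0.0 kcal/mol away, within the allowance; without the median the distance is 1.1 kcal/mol. This step belongs to the 182 steps counted.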